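Exam question: which bonds change in `CC(C[CH2:1][CH:6](C)[NH2:4])[N:3]=[O:9]>>CC1C[CH2:1][N:3]1[OH:9].[H]/[N:4]=[CH:6]\C`, in what sequence, and how high is the barrier of this step?

The bonds change in a ring of six reacting atoms: C1, N3, O9, H4, N4 and C6. In the reactant, C6 carries a methyl group and the amino group, whose nitrogen is N4 and whose hydrogen H4 is one of two on that nitrogen. C1 is a methylene carbon joined to C6 on one side and to a second methylene carbon on the other. That second methylene carbon leads to the carbon that carries another methyl group and the nitroso group, in which N3 is doubly bonded to O9.

Comparing the two sides of the arrow, C1-N3 forms and O9-H4 forms, while C6-C1 breaks and N4-H4 breaks. Two bonds form and two break. C6-N4 rises to a double bond and N3-O9 drops to a single bond. H4 passes from N4 to O9. C1-N3 closes a ring of four atoms in `CC1C[CH2:1][N:3]1[OH:9]`: N3, C1, the second methylene carbon and the carbon with the methyl group. O9 stays on N3 as a hydroxyl group. C6 leaves with N4 in the second product `[H]/[N:4]=[CH:6]\C`, which keeps the methyl group of C6 and one hydrogen on N4.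

By bond order is meant the Wiberg bond order in the IAO basis. Unless something else is named, an energy here is an electronic energy at B3LYP-D3(BJ)/def2-SVP in the gas phase, and a barrier is counted from the minimum at the reactant end of the path. The bonds to look at on the climb are the two at C1, C6-C1 and C1-N3, along with O9-H4 and N4-H4 at H4. 51% into the stretch of the path in which the bonds change, the electronic energy at B3LYP-D3(BJ)/def2-SVP in the gas phase stands at 61.9 kcal/mol above the minimum at the reactant end of the path; C1-N3 is 2.26 Å long (bond order 0.31), O9-H4 is 1.62 Å long (0.13), C6-C1 is 2.44 Å long (0.41), N4-H4 is 1.05 Å long (0.77).

Do the bonds at C1 and at H4 change together or one after the other? Along the path C1-N3 lags behind C6-C1, and along the path N4-H4 lags behind C6-C1. Along the path C6-C1 changes before O9-H4, and along the path N4-H4 and O9-H4 change together.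

Where does the transition state lie? The transition state lies at 66% of the stretch of the path in which the bonds change, and judged by how far the bond changes have come, the transition state is central. Which bond has come furthest there? C6-C1 is further along than C1-N3 at the transition state, and at the transition state, O9-H4 is less advanced than C1-N3. The height of the transition state comes out as a barrier of 65.4 kcal/mol in electronic energy above the minimum at the reactant end of the path at B3LYP-D3(BJ)/def2-SVP in the gas phase, and beside it stands a barrier of 75.4 kcal/mol in electronic energy above the minimum at the reactant end of the path at ωB97M-V/def2-TZVP//B3LYP-D3(BJ)/def2-SVP in the gas phase.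

Then look at H4, between N4 and O9. 75% into the stretch of the path in which the bonds change, the electronic energy at B3LYP-D3(BJ)/def2-SVP in the gas phase stands at 59.3 kcal/mol above the minimum at the reactant end of the path; C1-N3 is 2.04 Å long (bond order 0.74), O9-H4 is 1.06 Å long (0.58), C6-C1 is 2.60 Å long (0.08), N4-H4 is 1.41 Å long (0.30). The point at 75% of that stretch is not the path's end: its energy stands 48.6 kcal/mol above the minimum at the product end of the path. The step has a reaction energy in electronic energy between the minima at the two ends of the path at B3LYP-D3(BJ)/def2-SVP in the gas phase that comes to 10.7 kcal/mol.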